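Two bonds have to be made in `C/[N+:4]([O-:8])=[CH:1]/C#N.CC/[CH:9]=[N:7]/C>>CC[C@H:9]1[C@H:1](C#N)[N:4](C)[O:8][N:7]1C`: C1-C9 and O8-N7. No bond is drawn as breaking outright, yet C1-N4 and C9-N7, both double as drawn, each drop to a single bond. The cyano group stays on C1 and the ethyl group on C9, and the new ring holds five atoms: C1, N4, O8, N7 and C9.

As drawn, from left to right, this step is a 1,3-dipolar cycloaddition of a nitrone to an imine. This way round is one of two ways in which these two partners could add; calculation alone does not settle which way such partners take in an experiment.

A saddle point lies between these structures, and its height is the matter of this discussion. How high is it? Is that height one number or several? Which kind of energy is being quoted, and from which starting point is it counted?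

What follows is electronic energy at ωB97M-V/def2-TZVP on geometries from B3LYP-D3(BJ)/def2-SVP in the gas phase, with each barrier counted from the separated molecules, wherever nothing else is named. The calculation arrives at a barrier of 25.9 kcal/mol at ωB97M-V/def2-TZVP//B3LYP-D3(BJ)/def2-SVP in the gas phase, in electronic energy, above the separated molecules. What does each further term make of this figure? Zero-point energy comes next, with a barrier of 27.4 kcal/mol at ωB97M-V/def2-TZVP//B3LYP-D3(BJ)/def2-SVP in the gas phase, in electronic energy with zero-point energy, above the separated molecules. Enthalpy brings a barrier of 26.6 kcal/mol at ωB97M-V/def2-TZVP//B3LYP-D3(BJ)/def2-SVP in the gas phase, in enthalpy, above the separated molecules. The harmonic treatment of free energy yields a barrier of 40.6 kcal/mol at ωB97M-V/def2-TZVP//B3LYP-D3(BJ)/def2-SVP in the gas phase, in free energy (harmonic, 1 atm), above the separated molecules. With the low modes treated after Grimme, the computed figure is a barrier of 41.0 kcal/mol at ωB97M-V/def2-TZVP//B3LYP-D3(BJ)/def2-SVP in the gas phase, in free energy (low modes after Grimme, 1 atm), above the separated molecules.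

For dissolved species, the standard state of a free energy is a reference concentration of unit molarity, at which each species is taken to stand. On that footing the harmonic treatment comes to a barrier of 38.7 kcal/mol at ωB97M-V/def2-TZVP//B3LYP-D3(BJ)/def2-SVP in the gas phase, in free energy (harmonic, 1 M), above the separated molecules. The treatment after Grimme comes to a barrier of 39.1 kcal/mol at ωB97M-V/def2-TZVP//B3LYP-D3(BJ)/def2-SVP in the gas phase, in free energy (low modes after Grimme, 1 M), above the separated molecules.

All of these figures start from the separated molecules. How does the count read from the complex of the two partners? In electronic energy the calculation has a barrier of 32.8 kcal/mol at ωB97M-V/def2-TZVP//B3LYP-D3(BJ)/def2-SVP in the gas phase, in electronic energy, above the complex of the two partners. The free-energy counterpart after Grimme is a barrier of 35.3 kcal/mol at ωB97M-V/def2-TZVP//B3LYP-D3(BJ)/def2-SVP in the gas phase, in free energy (low modes after Grimme, 1 atm), above the complex of the two partners. Counted from the complex of the two partners the barrier in electronic energy at B3LYP-D3(BJ)/def2-SVP in the gas phase is 8.9 kcal/mol higher than counted from the separated molecules. One caution: in a basis of this size each partner borrows the other's basis functions once the two are close, which lowers the complex and the transition state by a few kcal/mol against the separated molecules (basis-set superposition).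

Where does the step lead? The calculation has an 8.1 kcal/mol reaction energy at ωB97M-V/def2-TZVP//B3LYP-D3(BJ)/def2-SVP in the gas phase, in electronic energy, between the minima at the two ends of the path. The step shows a 16.8 kcal/mol reaction energy at B3LYP-D3(BJ)/def2-SVP in the gas phase, in electronic energy, between the minima at the two ends of the path.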